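When people quote the barrier of this step, which number do they mean, given that one saddle point can carry several?

Let us start from the drawing, `[CH3:3][OH:4].Cc1cccc(/[CH:5]=[N:9]/C)c1>>[CH2:3]=[O:4].Cc1cccc([CH2:5][NH:9]C)c1`. On the left, C3 bears O4 and three hydrogens, H3 among them, and O4 bears H4. C5 carries one hydrogen and a benzene ring with a methyl group, and it is double-bonded to N9, which carries a methyl group of its own.

The step drawn here, read from left to right, is an uncatalysed transfer of two hydrogens from an alcohol to an imine.

Two bonds form, H3-C5 and H4-N9, and two break, H3-C3 and O4-H4. In the same step C3-O4 rises to a double bond and C5-N9 drops to a single bond.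

The forecaster reasoned that two hydrogenations could be compared. It reasoned that making the carbon-oxygen double bond would cost a good deal of energy. It argued that reducing the imine would pay back less because conjugation with the ring would prop up that double bond. The forecaster concluded that the reaction should be uphill. For the barrier, the forecaster reasoned that two strong bonds would have to stretch at once in a cyclic transition state. It thought that the nitrogen should help slightly as a proton acceptor, and it reasoned that the uphill reaction should push the barrier up.

Now to the calculation. Unless something else is named, an energy here is an electronic energy at ωB97M-V/def2-TZVP on geometries from B3LYP-D3(BJ)/def2-SVP in the gas phase, and a barrier is counted from the separated molecules. On that footing the step has a barrier in electronic energy above the separated molecules at ωB97M-V/def2-TZVP//B3LYP-D3(BJ)/def2-SVP in the gas phase that comes to 31.1 kcal/mol. As for the height of the step, the blind forecast of 36.0 kcal/mol for the barrier in electronic energy above the separated molecules at ωB97M-V/def2-TZVP//B3LYP-D3(BJ)/def2-SVP in the gas phase was 4.9 kcal/mol too high.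

That figure is only the first kind of energy. Zero-point energy is the vibrational energy a molecule keeps even in its lowest state, which a bare electronic energy leaves out. Including it brings us to a barrier in electronic energy with zero-point energy above the separated molecules at ωB97M-V/def2-TZVP//B3LYP-D3(BJ)/def2-SVP in the gas phase that comes to 29.7 kcal/mol. Next comes a barrier in enthalpy above the separated molecules at ωB97M-V/def2-TZVP//B3LYP-D3(BJ)/def2-SVP in the gas phase that comes to 28.8 kcal/mol. The following rung is a barrier in free energy (harmonic, 1 atm) above the separated molecules at ωB97M-V/def2-TZVP//B3LYP-D3(BJ)/def2-SVP in the gas phase that comes to 40.4 kcal/mol. A change of standard state leads to a barrier in free energy (harmonic, 1 M) above the separated molecules at ωB97M-V/def2-TZVP//B3LYP-D3(BJ)/def2-SVP in the gas phase that comes to 38.5 kcal/mol. Switching the treatment of the low modes as well, the step has a barrier in free energy (low modes after Grimme, 1 M) above the separated molecules at ωB97M-V/def2-TZVP//B3LYP-D3(BJ)/def2-SVP in the gas phase that comes to 39.7 kcal/mol.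

Now keep the geometries and vary the method. With the saddle point and the minima on both sides kept as optimised at B3LYP-D3(BJ)/def2-SVP, the barrier in electronic energy above the separated molecules in the gas phase comes to 20.9 kcal/mol at B3LYP-D3(BJ)/def2-SVP, 26.0 kcal/mol at B3LYP-D3(BJ)/def2-TZVP, 25.1 kcal/mol at ωB97X-D/def2-SVP, 29.2 kcal/mol at ωB97X-D/def2-TZVP and 31.1 kcal/mol at ωB97M-V/def2-TZVP.

Solvent comes at the end of the list. Going from the gas phase to the SMD (solvation model based on density) continuum model of acetonitrile at B3LYP-D3(BJ)/def2-SVP, in electronic energy, moves the barrier, counted from the separated molecules, by 0.6 kcal/mol, which counts as about the same.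

Where does the step lead? The path has a reaction energy in electronic energy between the minima at the two ends of the path at ωB97M-V/def2-TZVP//B3LYP-D3(BJ)/def2-SVP in the gas phase that comes to 6.1 kcal/mol. The blind forecast of 7.0 kcal/mol for the reaction energy in electronic energy between the separate, relaxed molecules of the two sides at ωB97M-V/def2-TZVP//B3LYP-D3(BJ)/def2-SVP in the gas phase was 3.5 kcal/mol too high.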